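For the step `O=c1o[cH:9][cH:6][cH:4][cH:7]1.COC(OC)[CH:3]=[CH2:5]>>COC(OC)[C@H:3]1[C@@H:7]2C(=O)O[C@@H:9]([CH:6]=[CH:4]2)[CH2:5]1`, which bonds change between which labelled atoms, and how far apart do its barriers lie at two kinds of calculation on one set of geometries?

The step drawn here, read from left to right, is a Diels-Alder reaction of a 2-pyrone with an alkene.

The bonds C7-C3 and C9-C5 have to be made, and the drawing has no bond that breaks. The pyrone is a six-membered ring of five carbon atoms and one oxygen atom: the carbonyl carbon stands between the ring oxygen and C7, and C9 is joined to the ring oxygen. Its diene runs C7, C4, C6, C9, drawn with double bonds C7-C4 and C6-C9. The alkene has a methylene end, C5, and C3, which bears a dimethoxymethyl group. C7-C4, C6-C9 and C3-C5 each drop to a single bond, and C4-C6 rises to a double bond. The product has a new six-membered carbocycle, C7, C3, C5, C9, C6, C4, bridged between C7 and C9 by the ester link. C7 now bears the carbonyl carbon, C9 the ring oxygen and C5, and C3 the dimethoxymethyl group, and each of the three keeps one hydrogen.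

Counted from the separated molecules: electronic energies, gas phase, geometries from B3LYP-D3(BJ)/def2-SVP throughout. This step's barrier reads 14.6 kcal/mol at B3LYP-D3(BJ)/def2-SVP and 18.9 kcal/mol at B3LYP-D3(BJ)/def2-TZVP, a move by +4.3 kcal/mol. In its class, 180 steps computed alike, the same change comes to +4.8 kcal/mol in the median and to between +4.0 kcal/mol and +6.1 kcal/mol in eight of ten: this step lies inside that span. For a next step computed alike expect the barrier at B3LYP-D3(BJ)/def2-TZVP within 1.3 kcal/mol of its barrier at B3LYP-D3(BJ)/def2-SVP plus the class's median: the sum lay that near in eight of ten or more of the steps counted. Two distances for this step: 4.3 kcal/mol between its barriers at B3LYP-D3(BJ)/def2-SVP and at B3LYP-D3(BJ)/def2-TZVP as they stand, 0.5 kcal/mol once the median is added (19.4 kcal/mol): the latter is within the allowance. This step is itself among the 180 steps counted.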